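`C/[N:9]=[N+:8](/C)[O-:3].COC(=O)[CH:6]=[CH2:5]`

Look at the ring of atoms in which the bonds change: at the saddle point the reacting atoms O3, N8, N9, C5 and C6 form a ring of five atoms. Where do those atoms come from? Take `C/[N:9]=[N+:8](/C)[O-:3]`. It holds the chain O3, N8, N9, with a methyl group on each nitrogen, a formal plus charge on N8 and a formal minus charge on O3. Now take `[CH2:5]=[CH:6]C(=O)OC`. It holds the double bond C5-C6, and the ester group stands on C6. You can read the changes off the drawings. N9 joins the methylene end C5, so N9-C5 is a new bond. O3 joins C6, so O3-C6 is a new bond. That makes two bonds that form. N9-N8 drops to a single bond, and C5-C6 drops to a single bond. What you end up with is `COC(=O)[C@@H]1CN(C)N(C)O1`. The transition state is endo, with the ester carbonyl group s-cis to the C5-C6 double bond.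

Now, where do the energies stand? The saddle point and the minima on both sides were optimised at B3LYP-D3(BJ)/def2-SVP. Every other level in this case is a single point on those geometries. The level is B3LYP-D3(BJ)/def2-SVP in the gas phase and the energies are given in electronic energy, unless something else is named; a barrier is counted from the separated molecules.

So what is open? How high is the barrier at each level, and how far does its number differ from one level to the next? Begin with the shifts, one level at a time. Going from B3LYP-D3(BJ)/def2-SVP to M06-2X/6-31G(d)//B3LYP-D3(BJ)/def2-SVP, in electronic energy in the gas phase, raises the barrier, counted from the separated molecules, by 1.2 kcal/mol. Next, the same method with another basis set: what is the shift there? Going from B3LYP-D3(BJ)/def2-SVP to M06-2X/6-311+G(d,p)//B3LYP-D3(BJ)/def2-SVP, in electronic energy in the gas phase, raises the barrier, counted from the separated molecules, by 4.5 kcal/mol. One level remains, so how far does the shift reach there? Going from B3LYP-D3(BJ)/def2-SVP to ωB97X-D/def2-TZVP//B3LYP-D3(BJ)/def2-SVP, in electronic energy in the gas phase, raises the barrier, counted from the separated molecules, by 8.3 kcal/mol.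

With the shifts in hand, you can ask for the barriers themselves. The calculation starts you off with a barrier of 18.5 kcal/mol in electronic energy above the separated molecules at B3LYP-D3(BJ)/def2-SVP in the gas phase. Keep the same order of levels, and the first single point yields a barrier of 19.6 kcal/mol in electronic energy above the separated molecules at M06-2X/6-31G(d)//B3LYP-D3(BJ)/def2-SVP in the gas phase. The second single point yields a barrier of 22.9 kcal/mol in electronic energy above the separated molecules at M06-2X/6-311+G(d,p)//B3LYP-D3(BJ)/def2-SVP in the gas phase. For the remaining level you have a barrier of 26.7 kcal/mol in electronic energy above the separated molecules at ωB97X-D/def2-TZVP//B3LYP-D3(BJ)/def2-SVP in the gas phase.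

And the two ends of the step, the separate molecules and the ring product? How do they stand against each other? On the optimised structures you find a reaction energy in electronic energy between the separate, relaxed molecules of the two sides at B3LYP-D3(BJ)/def2-SVP in the gas phase that comes to -12.3 kcal/mol. The first single point brings a reaction energy in electronic energy between the separate, relaxed molecules of the two sides at M06-2X/6-31G(d)//B3LYP-D3(BJ)/def2-SVP in the gas phase that comes to -21.9 kcal/mol. The second single point brings a reaction energy in electronic energy between the separate, relaxed molecules of the two sides at M06-2X/6-311+G(d,p)//B3LYP-D3(BJ)/def2-SVP in the gas phase that comes to -16.8 kcal/mol. The remaining level closes the case with a reaction energy in electronic energy between the separate, relaxed molecules of the two sides at ωB97X-D/def2-TZVP//B3LYP-D3(BJ)/def2-SVP in the gas phase that comes to -11.4 kcal/mol.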